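The first reactant, `CC/[CH:5]=[N+:8](/C)[O-:6]`, carries an ethyl group on C5, a methyl group on N8 and a formal negative charge on O6, with the positive charge on N8. The second, `C[C:4]([N+](=O)[O-])=[CH2:9]`, has a methyl group and a nitro group on C4, while C9 is an unsubstituted methylene end. In the product `CC[C@H:5]1[N:8](C)[O:6][C@:4](C)([N+](=O)[O-])[CH2:9]1` these five atoms make up a five-membered ring, with C5 and C4 as stereocentres. Two new bonds are needed for this: C5-C9 forms, and O6-C4 forms. As drawn, C5-N8 drops to a single bond, and C9-C4 drops to a single bond as well. The reacting atoms form a ring of five atoms at the transition state, and the arrangement is endo.

Three things are open. How high is the barrier? Where on the path does the transition state lie? Do the carbon-carbon bond and the carbon-oxygen bond close side by side, or one after the other?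

Two conventions are needed for following the path. On the energies, energies are given in electronic energy at B3LYP-D3(BJ)/def2-SVP in the gas phase, unless something else is named, and a barrier is counted from the complex of the two partners. On the electronic structure, the bond orders are of Wiberg's kind, in the IAO basis and the charges are IAO charges.

The path is followed from the reactant end, and the quantities to watch are the two distances between the partners and the bond orders that go with them. On the climb, 24% into the stretch of the path in which the bonds change, the electronic energy at B3LYP-D3(BJ)/def2-SVP in the gas phase stands at 9.1 kcal/mol above the complex of the two partners; C5-C9 is 2.35 Å long (bond order 0.19), O6-C4 is 2.43 Å long (0.11). The next thing to locate is the top of the profile. In the calculation, the transition state lies at 43% of the stretch of the path in which the bonds change. The height found there is a barrier of 12.0 kcal/mol in electronic energy above the complex of the two partners at B3LYP-D3(BJ)/def2-SVP in the gas phase. A single-point energy on the same geometry yields a barrier of 16.4 kcal/mol in electronic energy above the complex of the two partners at ωB97M-V/def2-TZVP//B3LYP-D3(BJ)/def2-SVP in the gas phase.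

How do the two new bonds stand relative to each other over the whole stretch? One measure is the place at which each bond has come halfway between its starting and its final bond order. For the carbon-carbon bond, C5-C9 reaches half of its change at 44% of the stretch of the path in which the bonds change. For the carbon-oxygen bond, O6-C4 reaches half of its change at 70% of that stretch. As for the sequence, along the path O6-C4 lags behind C5-C9.

What remains is the product end, where the ring is to be inspected once again through the same two distances, their bond orders and the energy relative to the starting complex. Close to the end, 96% into the stretch of the path in which the bonds change, the electronic energy at B3LYP-D3(BJ)/def2-SVP in the gas phase stands at 13.2 kcal/mol below the complex of the two partners; C5-C9 is 1.57 Å long (bond order 0.95), O6-C4 is 1.55 Å long (0.85).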